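Study notes, radical addition step. As drawn: `COc1ccc(cc1)C([C:6]([C@@H](c1ccc(cc1Cl)Cl)OC(=O)C)=[CH2:2])=O.C1CCCC[CH:8]1>>c1(ccc(c(Cl)c1)[C@@H](OC(=O)C)[C:6](C(=O)c1ccc(OC)cc1)[CH2:2][CH:8]1CCCCC1)Cl`. C2 is a plain methylene, with two hydrogens and a double bond to C6. C6 carries two carbon groups. One is a ketone carbonyl, whose other side is a ring with a methoxy group. The other is a carbon bearing an acetate group and a dichlorophenyl ring. The cyclohexyl radical is a six-membered ring. Its radical carbon is C8, with one hydrogen and two ring carbons attached.

The change drawn is an attack of a carbon radical at the unsubstituted end of an alkene that bears a carbonyl group.

One bond forms, C2-C8, and C2-C6 becomes single. In the product the radical carbon is C6, right beside the carbonyl. So, three things to pin down. How close are C2 and C8 at the transition state? Does C2-C6 there look like the alkene bond or like the product bond? How large is the barrier?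

For the new bond the computation returns C2-C8 of length 2.43 Å in the transition state, with a C2-C6 length of 1.35 Å at the transition state. To compare, the alkene bond has C2-C6 of length 1.33 Å at the reactant end of the path, against a C2-C6 distance of 1.49 Å at the product end. The new bond in the finished molecule comes to a C2-C8 distance of 1.54 Å at the product end.

Now the energies: barriers count from the complex of the two partners, as gas-phase free energy (Grimme's treatment of low modes, 1 atm and 298 K). The energies and structures are those of OrbMol v2, which is a neural network potential. This step has a barrier of 3.8 kcal/mol. For the step as a whole, the calculation returns a reaction energy of -30.0 kcal/mol, from start to end of the path. A single arrangement and conformer of the partners was followed, and a lower one may exist. The potential approximates ωB97M-V in def2-TZVPD.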